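Notes to self, groups as drawn first: `C[C:9](=O)[CH:5](C)[CH2:4][C:7](N)=O>>C[CH:5]=[CH2:4].C[C:9](=O)[C:7](N)=O`. C9 is a ketone carbon: it carries a doubly bonded oxygen and a methyl group, and its remaining bond goes to C5. C5 is a methine carbon with its own methyl group and one hydrogen, bonded to C9 and to C4. C4 is a methylene carbon between C5 and C7. C7 is the carbon of a primary amide, with a doubly bonded oxygen and an amino nitrogen. One open-chain molecule, `CC(=O)C(C)CC(N)=O`, goes in, and two molecules come out. Its class: steps of two public data sets, computed anew, in which bonds between the same elements form, break and change their order in the same pattern.

The reacting atoms are the four carbons of the chain C9, C5, C4, C7, with the ketone at one end and the amide at the other. In the reactant, the two carbonyl carbons share no bond. Every species as drawn is neutral, with no formal charges. In this one step, C5-C9 breaks and C4-C7 breaks. C7-C9 forms, and C5-C4 rises to a double bond. Every change lies between carbons: the oxygens, the nitrogen, the two methyl groups and the hydrogens stay on the atoms that carry them in the reactant. At the saddle point the reacting atoms form a ring of four atoms. The new bond C7-C9 joins the two carbonyl carbons in `C[C:9](=O)[C:7](N)=O`, so C9 now bears its methyl group, its oxygen and C7, while C7 bears its oxygen, its nitrogen and C9. The new double bond C5-C4 makes up propene, `[CH2:4]=[CH:5]C`, with C5 bearing a methyl group and one hydrogen and C4 bearing two hydrogens.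

Gas phase, electronic energies, barriers from the minimum at the reactant end of the path; the geometries come from B3LYP-D3(BJ)/def2-SVP. This step's barrier is 86.2 kcal/mol at M06-2X/def2-TZVP and 88.0 kcal/mol at ωB97M-V/def2-TZVP: it moves by +1.8 kcal/mol. In its class, 413 steps computed alike, the same change comes to +0.6 kcal/mol in the median and to between -0.9 kcal/mol and +1.7 kcal/mol in eight of ten: this step lies over the upper end of that span. For a next step of this class computed alike: add the class's median to the barrier at M06-2X/def2-TZVP and allow for 1.5 kcal/mol: in eight of ten or more of these steps the sum lay that near the barrier at ωB97M-V/def2-TZVP. This step's own sum, 86.8 kcal/mol, misses its barrier at ωB97M-V/def2-TZVP by 1.2 kcal/mol: within the allowance; that allowance is the span's longer side: a step can lie beyond the nearer end of the span and within the allowance; without the median added the miss is 1.8 kcal/mol; this step is one of the 413 steps counted.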